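I start with the drawing: `C[C@H](COC(=O)c1ccccc1)[C@H]1CC[C@H]2[C@@H]([OH:6])CCC[C@]12C.CN(C)c1cc[n+:7]([C:3](C)=O)cc1.CC(C)C(=O)[O-:2]>>C[C@H](COC(=O)c1ccccc1)[C@H]1CC[C@H]2[C@@H]([O:6][C:3](C)=O)CCC[C@]12C.CC(C)C(=O)[OH:2].CN(C)c1cc[n:7]cc1`. I read it atom by atom. O6 carries H6, and this hydroxyl sits on a six-membered ring fused to a five-membered ring. A methyl group stands on one fusion carbon. A side chain on the five-membered ring ends in a benzoate ester. C3 is the carbonyl carbon of an acetyl group, and it is bonded to N7 of a pyridine ring. That ring bears a dimethylamino group, and N7 carries the positive charge. O2 carries the negative charge of the isobutyrate. I commit to the changes as drawn. O6-C3 forms. H6-O2 forms. C3-N7 breaks. O6-H6 breaks.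

In kind, the step is an acyl transfer from an acyl pyridinium ion to an alcohol, with a carboxylate taking the proton.

I make no guess of my own here. The forecaster was shown the structures, the changing bonds, the method and what was asked, and no number. The forecaster pictured a tight ion pair in the gas phase. It reasoned that the strongly activated acyl group should lower the barrier. The forecaster thought the loss of charge separation would lower it too. The hydroxyl beside the ring fusion should pay some price in reaching C3. The ordered arrangement of three partners would also have to distort. The forecaster guessed a barrier from that balance.

Then the forecaster turned to the geometry. It reasoned that an alcohol would be a much weaker acid than a carboxylic acid in the gas phase. H6 should therefore move substantially only once O6 was bonding to C3. O6 in turn should need that deprotonation to become nucleophilic. The forecaster concluded that the two motions would be coupled. H6 should lie close to O2 at the saddle point. The forecaster expected O6-C3 to be clearly formed but long, for an addition to a very electrophilic carbonyl.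

Now the energy. The source of the coordinates and energies is OrbMol v2, a neural network potential. The potential was fitted to ωB97M-V/def2-TZVPD. Every electronic energy carries a correction from a small network taught on like steps at the potential's target DFT level. The zero is the path's first minimum, in gas-phase electronic energy; in that minimum the molecules form one complex. The computation shows a 12.0 kcal/mol barrier. The blind guess of 12.0 kcal/mol for the barrier came out right to the printed digit. For the whole step I note a -18.7 kcal/mol reaction energy, between the two end minima, where the products stay together as one complex. A single arrangement and conformer of the partners was followed, and a lower one may exist.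

Now I read the bonds. GFN2-xTB supplied the Wiberg bond orders. I begin with the bond to the ring nitrogen. I set C3-N7 measuring 1.47 Å at the path's reactant end beside C3-N7 at 1.55 Å in the transition state. The saddle point also carries a bond order of 0.78 for C3-N7.

The hydroxyl comes next. Here I write down O6-H6 measuring 0.99 Å at the reactant end and O6-H6 measuring 1.09 Å in the transition structure. Its electrons give a bond order of 0.55 for O6-H6.

On to the new bond at the carbonyl carbon. The computed saddle point has an O6-C3 length of 1.91 Å. The forecast of 1.75 Å for O6-C3 proved 0.16 Å too short. I pair that with a bond order of 0.35 for O6-C3. The ester in the product shows O6-C3 measuring 1.36 Å at the end of the path.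

That leaves the proton's new partner. The acid in the product shows H6-O2 measuring 0.98 Å in the path's last minimum. I record a bond order of 0.27 for H6-O2 in the transition structure. The computed geometry there has H6-O2 at 1.36 Å at the saddle point. The forecast of 1.15 Å for H6-O2 lay 0.21 Å too short. Zero-point energy is left out of the electronic energies, while a hydrogen moves in this step. The path ends with the pyridine off the carbon, and a shallow adduct in between cannot be ruled out at the reference level.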